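`c1ccc([C:7]#[N+:4][CH-:10][C:8]2=[C:1]([CH3:9])CCC2)cc1>>c1ccc(/[CH:7]=[N:4]/[CH:10]=[C:8]2/CCC[C:1]2=[CH2:9])cc1`

`CCC[C:7]#[N+:4][CH-:10][C:8]1=[C:1]([CH3:9])CCC1>>CCC/[CH:7]=[N:4]/[CH:10]=[C:8]1/CCC[C:1]1=[CH2:9]`

The pair shown is made of two reactions of a single class: each time, from left to right as drawn, a [1,6] shift of hydrogen from a methyl group, cis to the dipole on the far carbon of the vinyl group, to the nitrile carbon of a C-vinyl nitrile ylide, giving a 2-azatriene.

The single change between the two structures is the group on C7: a phenyl ring in the phenyl member, a propyl chain in the propyl member. On the left-hand side, each member is a nitrile ylide. C7 is triply bonded to N4, which bears a positive charge; N4 is bonded to C10, which bears a negative charge and one hydrogen. C10 is attached to C8 of a five-membered ring, and C8 is doubly bonded to C1, the ring carbon that carries the methyl group C9. On the right-hand side, each member is a neutral molecule with three double bonds: between C7 and N4, between C10 and C8, and between C1 and C9. In both members, H9-C7 forms and H9-C9 breaks, so that the former H9 stands on C7 on the right-hand side. C9-C1 rises to a double bond, which leaves C9 as a methylene end; C8-C10 rises to a double bond; C1-C8 drops to a single bond. The triple bond of the ylide is a double bond on the right-hand side, and both formal charges are gone. The changed group stands on an atom whose bonds change: on the left-hand side its neighbour on C7 is N4, and on the right-hand side it shares C7 with N4 and the former H9.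

One definition serves both members: right-hand side less left-hand side, taken between the reactant and the product, each at its lowest located minimum; what is compared throughout is the reaction energy at B3LYP-D3(BJ)/def2-SVP in the gas phase; which member has the lower, that is the more negative, reaction energy is said only for differences above 1.0 kcal/mol; the same structures, optimised at B3LYP-D3(BJ)/def2-SVP, are used for both kinds of energy, and the harmonic frequencies come from that level; in the free energies the temperature is 298.15 K and each molecule is an ideal gas at 1 atm.

For the reaction energy in electronic energy the calculation returns -22.1 kcal/mol for the phenyl member and -20.0 kcal/mol for the propyl member: a difference of 2.1 kcal/mol, and the phenyl member lies lower.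

The reaction energies in free energy are -20.0 kcal/mol (the phenyl member) and -18.2 kcal/mol (the propyl member): the phenyl member is lower in reaction energy by 1.8 kcal/mol.

The difference, the propyl member's reaction energy less the phenyl member's, is itself a reaction energy: that of a formal exchange, the propyl member's reaction run forwards and the phenyl member's run backwards.

The phenyl member's reaction energy shifts by +2.1 kcal/mol between electronic energy and free energy; the propyl member's shifts by +1.8 kcal/mol; the difference reads +2.1 kcal/mol in electronic energy and +1.8 kcal/mol in free energy and so changes by 0.3 kcal/mol.

Within the class (123 counted pairs from 113 reactions), a reaction energy shifts by 2.1 kcal/mol in the median, a difference by 0.5 kcal/mol (sizes only); eight in ten differences change by 1.0 kcal/mol at most; ranking is possible in electronic energy for 88 pairs: in free energy the ranking comes out the same in 78, opposite in none, too close to call in 10; this pair is one of the pairs counted for the class.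

Given a further pair from this class, no correction is applied: the difference in electronic energy is taken over in free energy, and eight times out of ten that misses by 1.0 kcal/mol or less; of the 88 ranked pairs the ranking survives in 78; single reaction energies are shifted at least twice as much, 2.1 kcal/mol against 0.5 kcal/mol in the median; what is measured is the change of the kind of energy, not the error of the harmonic treatment.

This pair: a change of 0.3 kcal/mol in the difference, within the 1.0 kcal/mol that covers eight pairs in ten; the phenyl member stays the lower member, in electronic energy and in free energy.

How often such an estimate holds was counted on some computed cases of the class; for further cases it may hold less often.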